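What was in front of the forecaster? The drawn reaction, `C[C:3]1(C)[CH:6]=[CH:7][CH:1]=[C:2](c2ccco2)[S:8]1>>C[C:3](C)=[CH:6]/[CH:7]=[CH:1]\[C:2](c1ccco1)=[S:8]`, with the level and the medium named. Out of its sight lay every computed energy, every length and every bond order. So begin where it began, with a careful reading of the drawing.

The ring has six atoms: S8, C3, C6, C7, C1 and C2. C3 is the saturated ring carbon and carries two methyl groups. C2 is bonded to S8 and carries the furyl group. In the drawing S8-C3 breaks, and S8 then stays bonded to C2 alone. S8-C2 rises to a double bond, as do C3-C6 and C7-C1, while C6-C7 and C1-C2 drop to single bonds. One end of the open chain is the carbon-sulfur double bond at C2, next to the furyl group. The other end is C3 with its two methyl groups.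

As drawn, from left to right, this step is a six-electron ring opening of a 2H-thiopyran, in which the bond from sulfur to the saturated ring carbon breaks, to an open-chain thiocarbonyl compound with a cis middle double bond.

A sceptic wants three things settled here. How far must the breaking bond stretch? Where along the path does the transition state lie? How high is the barrier? None of these can be read off a drawing, so each answer from the structures alone is an estimate.

The forecaster reasoned that a thiocarbonyl pi system was weak. It expected the open form to lie somewhat above the ring. That should make the step endothermic, and it should push the transition state past the midpoint of the path, so the transition state was expected to be late. The forecaster thought that sulfur was large and polarizable, and that its bond to carbon was long and soft. The forecaster expected S8-C3 to need a considerable stretch to reach the transition state, with the distance well past the reactant value. The forecaster reasoned that the two methyl groups on C3 would stabilize partial positive or radical character on that carbon. The furyl group on C2 should extend conjugation and should lower the barrier a little. The forecaster argued that forming the thioketone would raise the barrier again. The forecaster inferred a single figure for the barrier from these opposing pushes.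

Now to the calculation, beginning with the one bond that breaks. How long is it at each end of the question? The optimised structures have S8-C3 at 1.86 Å at the reactant end of the path and S8-C3 at 2.62 Å at the transition state. The forecast of 2.45 Å for S8-C3 came out 0.17 Å too short.

Is that structure a genuine saddle point, and does anything lie between it and the two ends? It has a single imaginary frequency of 277i cm-1, and the path runs in one stage.

A distance alone cannot say how far the electrons have moved, so bond orders have to be consulted next. The charges are IAO charges and the bond orders are of Wiberg's kind, in the IAO basis, at B3LYP-D3(BJ)/def2-SVP. The breaking bond stands at an S8-C3 bond order of 0.28 at the transition state, and S8-C3 has made 73% of its change in bond order. What of the bonds drawn double in the open form? The saddle point has an S8-C2 bond order of 1.41, a C3-C6 bond order of 1.45 and a C7-C1 bond order of 1.46. The bonds drawn double in the ring stand at a C6-C7 bond order of 1.37 and a C1-C2 bond order of 1.31.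

Where on the path does this place the saddle point? The blind forecast that the transition state would be late holds: this is a late transition state.

That leaves the energies, and a sceptic asks what they rest on. The level is PBE0-D3(BJ)/def2-TZVP//B3LYP-D3(BJ)/def2-SVP in the gas phase, the energies are given in electronic energy and a barrier is counted from the minimum at the reactant end of the path, unless something else is named. What does the open form cost, measured against the ring as a whole? Opening the ring carries a reaction energy of 21.8 kcal/mol between the minima at the two ends of the path, in electronic energy at PBE0-D3(BJ)/def2-TZVP//B3LYP-D3(BJ)/def2-SVP in the gas phase.

Then the climb itself. A first figure for it is a 23.1 kcal/mol barrier above the minimum at the reactant end of the path, in electronic energy at B3LYP-D3(BJ)/def2-SVP in the gas phase. Does a surrounding medium shift that figure? Going from the gas phase to a conductor-like polarizable continuum model of acetonitrile at B3LYP-D3(BJ)/def2-SVP, in electronic energy, moves the barrier, counted from the reactant at its lowest located minimum, by 0.8 kcal/mol: the two values count as about the same. For the other medium, going from the gas phase to a conductor-like polarizable continuum model of toluene at B3LYP-D3(BJ)/def2-SVP, in electronic energy, moves the barrier, counted from the reactant at its lowest located minimum, by 0.4 kcal/mol: the two values count as about the same.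

How much depends on the choice of method? One set of structures, the saddle point and the minima on both sides as optimised at B3LYP-D3(BJ)/def2-SVP, gives a barrier in electronic energy above the minimum at the reactant end of the path in the gas phase of 23.1 kcal/mol at B3LYP-D3(BJ)/def2-SVP, 23.6 kcal/mol at B3LYP-D3(BJ)/def2-TZVP, 29.0 kcal/mol at M06-2X/6-311+G(d,p), 29.1 kcal/mol at ωB97X-D/def2-SVP and 28.3 kcal/mol at PBE0-D3(BJ)/def2-TZVP. The blind forecast of 30.0 kcal/mol for the barrier in electronic energy above the minimum at the reactant end of the path at PBE0-D3(BJ)/def2-TZVP//B3LYP-D3(BJ)/def2-SVP in the gas phase came out 1.7 kcal/mol too high, which counts as a hit.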